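In `C[C@H:4]1[C:9](C2CC2)=[CH:6][CH2:7][S:2]1(=O)=O>>C/[CH:4]=[C:9](/C1CC1)[CH:6]=[CH2:7].O=[S:2]=O`, a methyl group sits on C4 and a cyclopropyl group on C9, and these two groups are the only carbon substituents on the ring of the reactant. The step drawn here, read from left to right, is a cheletropic loss of sulfur dioxide from a 3-sulfolene to a diene. The ring of the reactant has five members, S2, C4, C9, C6 and C7, and it is closed through the two bonds from S2 to carbon. S2 carries two oxo oxygen atoms, which makes it a sulfonyl centre joined to C4 on one side and to C7 on the other. C4 is a stereocentre: it bears the methyl group and one hydrogen, and it lies between S2 and C9. C9 bears the cyclopropyl group and no hydrogen, and it is doubly bonded to C6. C6 bears one hydrogen. C7 is a methylene group between C6 and S2. The two carbon atoms on sulfur thus differ as drawn: C4 has the methyl group, and C7 has two hydrogens. Two bonds break in this step, C4-S2 and C7-S2, and S2 leaves the ring with both of its oxygen atoms as sulfur dioxide. C4-C9 rises to a double bond, C6-C7 rises to a double bond, and C9-C6 drops to a single bond. The bonds of the methyl group and of the cyclopropyl group stay as drawn. The new open-chain diene has the C9-C6 single bond as the link between its two double bonds, and the stereocentre at C4 is gone: C4 now bears the methyl group and one hydrogen as an alkene carbon, and C7 is a terminal methylene group. Counted from the reactant at its lowest located minimum: electronic energies, gas phase, geometries from B3LYP-D3(BJ)/def2-SVP throughout. 22.6 kcal/mol at B3LYP/def2-SVP, 22.3 kcal/mol at B3LYP-D3(BJ)/def2-SVP: this step's barrier moves by -0.3 kcal/mol between the two. Of its class 477 steps are computed alike: for them that move has a median of 0.0 kcal/mol, and eight of ten lie between -1.0 kcal/mol and +1.1 kcal/mol: this step lies inside that span. The class's median move, 0.0 kcal/mol, is small: what counts on a next step of this class computed alike is the allowance: the barrier at B3LYP/def2-SVP with the median added came within 1.1 kcal/mol of the barrier at B3LYP-D3(BJ)/def2-SVP in eight of ten or more of these steps. Held against this step: the sum, 22.6 kcal/mol, lies 0.3 kcal/mol from the barrier at B3LYP-D3(BJ)/def2-SVP, 22.3 kcal/mol: inside the allowance. B3LYP-D3(BJ)/def2-SVP puts this step's barrier too low: on the same geometries ωB97M-V/def2-TZVP gives 38.5 kcal/mol.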